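`NS(=O)(=O)c1nnc(NS(=O)(=O)c2cc(F)[c:5]([NH:3][C:6]([CH3:2])=[O:4])[cH:1]c2)s1`

Notes on this one: a thiadiazole ring and a benzene ring, joined through a sulfonamide bridge with its nitrogen on the thiadiazole and its sulfur on the benzene ring. The thiadiazole carries a further sulfonamide group at its other carbon, and the benzene ring carries a fluorine on the carbon beside C5. Para to that sulfur sits C5, which holds the acetamide nitrogen N3. Here it is: `NS(=O)(=O)c1nnc(NS(=O)(=O)c2cc(F)[c:5]([NH:3][C:6]([CH3:2])=[O:4])[cH:1]c2)s1`. The moving part is C6-N3, the bond from the acetyl carbon to N3. No bond forms or breaks: this is a turn about the carbon-nitrogen bond in an N-aryl amide. The side of O4 is held by H3 at the start and by C5 at the end. Behind both energies and geometries stands OrbMol v2, which is a neural network potential. Before any of that ran, a forecast was written from the drawing alone.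

The forecaster began from the partial double bond of a secondary amide, where turning about C6-N3 breaks the donation of the nitrogen lone pair into the carbonyl. It took the start for the less favoured cis-type amide, with the aryl ring beside the methyl group, and the end for the usual trans-type amide, reached downhill. The barrier therefore counted from the higher minimum, and it had to be smaller than the one from the stable form. The aryl ring already competed for the lone pair, and the sulfonyl group para to N3 pulled electron density further, which weakened the donation compared with an alkyl amide. At the saddle, N3 was thought to pyramidalise and feed its freed lone pair into the electron-poor ring, trimming the barrier a little more, while strain between ring and methyl lifted the start slightly and the ortho fluorine added little. The forecaster settled on a moderate barrier and a C6-N3 bond stretched toward a single amide-type bond at the saddle.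

How tall is the climb from the start? The zero is the first minimum, in gas-phase electronic energy, unless noted. The calculation shows a barrier of 10.6 kcal/mol in electronic energy. The path was followed from one initial conformer. For the barrier in electronic energy the guess was 12.5 kcal/mol, 1.9 kcal/mol too high. With thermal terms added, the same step comes to 10.5 kcal/mol as the free energy of activation at 298 K (low modes after Grimme). The end lies at -0.9 kcal/mol in electronic energy against the start, which counts as level. In free energy at 298 K, the end minus the start is -1.2 kcal/mol.

Now the geometry around the axis. At the start C6-N3 is 1.39 Å, at the saddle point 1.47 Å, at the end 1.39 Å. The guess for the axis at the transition state, 1.43 Å, came out 0.04 Å too short. At the start the total of the bond angles around N3 is 359°, at the transition state about 340°, at the end 358°. The torsions carry the turn itself. The torsion O4-C6-N3-H3 runs from about 10° at the start to 60° at the transition state and to about 165° at the end. At the start the dihedral angle O4-C6-N3-C5 is about 180°, at the saddle point -70°, at the end about 0°. At the saddle point H3 and C5 straddle the carbonyl plane and lean toward O4. The group joined through N3-C5 turns as well. At the start the tilt about N3-C5, counted from flat, is about 55°, at the transition state about 30°, at the end about 55°. The neighbouring bonds get a line each in these notes. C6-O4 is 1.21 Å at the start, 1.20 Å in the transition structure and 1.21 Å at the end. C6-C2 is 1.50 Å at the start, 1.50 Å at the transition state and 1.51 Å at the end. Only one of the two ways over the top was calculated. Keep in mind what stands behind every value here. The potential approximates ωB97M-V/def2-TZVPD.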